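The reactant side as drawn holds two small molecules: an amidine whose central carbon bears a methyl group, an imine nitrogen and an amino group, and formamide. The whole change is `[H]/N=[C:3](/C)[NH2:9].O=[CH:8][NH2:1]>>[H]/N=[CH:3]/C.O=[C:8]=[NH:1].[NH3:9]`. Two bonds form, C3-H8 and N9-H1, and three break, C8-H8, N1-H1 and C3-N9, which gives an imine, isocyanic acid and ammonia. The reacting atoms make a ring of six at the transition state. To fix the names, partner A is `[NH2:1][CH:8]=O`, which bears N1, H8, H1 and C8, and partner B is `[H]/N=[C:3](/C)[NH2:9]`, which bears C3 and N9. In the calculation, where the path begins and where it ends, the molecules lie side by side in one complex.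

Atom by atom, the IAO charge, at B3LYP-D3(BJ)/def2-SVP, in e at the reactant end of the path, then at the transition state, then at the product end: H8 0.09, 0.05, 0.12; C8 0.31, 0.39, 0.47; N1 -0.49, -0.60, -0.49; H1 0.26, 0.28, 0.25; N9 -0.51, -0.49, -0.65; C3 0.27, 0.23, 0.08.

N1 is the amide nitrogen of formamide, bonded to the carbonyl carbon C8 and to the hydrogen H1, and at the transition state N1 is more negative than at the reactant end of the path, by 0.11 e, and than at the product end, by 0.11 e.

Once more in the order reactant end of the path, transition state, product end, the bonds that change have these Wiberg orders (IAO basis, at B3LYP-D3(BJ)/def2-SVP): C3-H8 0.00, 0.48, 0.93; N9-H1 0.05, 0.74, 0.94; C8-H8 0.89, 0.42, 0.00; N1-H1 0.86, 0.17, 0.00; C3-N9 1.11, 0.52, 0.00; N1-C8 1.24, 1.61, 2.08.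

H1 sits on the amide nitrogen at the start and on the amino nitrogen N9 at the end, while H8 is the formyl hydrogen that ends on the amidine carbon C3; among the bonds that form or break the one furthest along at the transition state is N1-H1, which breaks, at 80% of its change in bond order; the one least far along is C3-H8, which forms, at 51%. Over the bonds that form or break (C3-H8, N9-H1, C8-H8, N1-H1 and C3-N9), and not over those that only change their order, the synchronicity at the transition state comes to 0.87; at 1 all of them would have gone through the same share of their change in bond order. Formamide gives up both of its transferring hydrogens and the amidine parts with its amino group, and to reach its shape at the transition state partner A needs 109.1 kcal/mol of electronic energy and partner B 58.5 kcal/mol at B3LYP-D3(BJ)/def2-SVP in the gas phase: the larger part of the distortion is partner A's. Against that cost the calculation sets an electronic interaction energy of -106.2 kcal/mol between the two distorted partners at the transition state at B3LYP-D3(BJ)/def2-SVP in the gas phase.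

Reactant end of the path, transition state, product end: in that order, the sum of the Wiberg orders of the changing bonds that end at one atom: N1 (N1-H1 and N1-C8): 2.10, 1.78, 2.08, the transition state's the lowest of the three. Where a labelled atom with two or more changing bonds is more negative at the transition state than at either end of the path, the sum of these bonds' orders is lowest at the transition state, by 0.10 or more against both ends, in 95 of every 100 such atoms in the steps computed for this set as this one was, neither lowest nor highest by that much in 5, and highest in 0; N1 belongs to the 95 with the lowest sum at the transition state.

For the exchange of H8 and H1 across the ring the computed result is a 73.3 kcal/mol barrier in electronic energy above the separated molecules at ωB97M-V/def2-TZVP//B3LYP-D3(BJ)/def2-SVP in the gas phase.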